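In `Fc1cccc(-c2ccc[n:9]c2)c1`, N9 is the ring nitrogen of a pyridine and carries no substituent, with a ring carbon bearing one hydrogen on either side of it. One of those two carbons is joined to the ring carbon that holds the aryl group, a phenyl ring with fluorine meta to the bond between the two rings. In the peracid `C[C:4](=[O:1])[O:5][OH:2]`, C4 carries a methyl group, a double bond to O1 and a single bond to O5; O5 is tied to O2, and O2 ends in H2. The whole step as drawn is `Fc1cccc(-c2ccc[n:9]c2)c1.C[C:4](=[O:1])[O:5][OH:2]>>Fc1cccc(-c2ccc[n+:9]([O-:2])c2)c1.C[C:4]([OH:1])=[O:5]`. As drawn, from left to right, this step is an oxidation of a pyridine at nitrogen to its N-oxide by a peracid.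

One product is the N-oxide `Fc1cccc(-c2ccc[n+:9]([O-:2])c2)c1`, in which N9 holds three neighbours, its two ring carbons and O2, with a formal plus charge on N9 and a formal minus charge on O2. The other product is acetic acid `C[C:4]([OH:1])=[O:5]`, which is the peracid short of O2. Two bonds are new: N9-O2 forms, and H2-O1 forms. Two bonds are gone: O2-O5 breaks, and O2-H2 breaks. H2 passes from O2 to O1, and O2 passes from O5 to N9. At C4, O5-C4 rises to a double bond and C4-O1 drops to a single bond.

Electronic energies in the gas phase are used throughout; each reaction energy is taken between the separate, relaxed molecules of the two sides; both levels are run on one set of geometries, from B3LYP-D3(BJ)/def2-SVP. The reaction energy of this step is -25.5 kcal/mol at B3LYP-D3(BJ)/def2-SVP, -21.5 kcal/mol at ωB97M-V/def2-TZVP, a shift of +4.0 kcal/mol. Among the 58 steps counted for this class, the median shift is +4.1 kcal/mol and eight of ten fall between +3.8 kcal/mol and +5.0 kcal/mol; this step, one of those counted, lies inside that span. With a further step of this class in hand, the class's rule gives its reaction energy at ωB97M-V/def2-TZVP as the one at B3LYP-D3(BJ)/def2-SVP plus 4.1 kcal/mol, usually to within 0.9 kcal/mol, as far as that span reaches from the median; what the margin covers is the shift's spread among the counted steps, not the error of either level. For this step the rule yields -25.5 kcal/mol plus 4.1 kcal/mol, that is -21.4 kcal/mol; the calculation at ωB97M-V/def2-TZVP has -21.5 kcal/mol, a gap of 0.1 kcal/mol, inside the margin.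

How often such an estimate holds was counted on some computed cases of the class; for further cases it may hold less often.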